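Two bonds are at stake in `COC[C:7](COC(C)=O)=[O+:1][BH3-:8]>>COC[C@@H:7](COC(C)=O)[O:1][BH2:8]`: H8-C7 forms and B8-H8 breaks. In the same step C7-O1 drops to a single bond, and the formal charges drawn on O1 and B8 are gone from the product. C7 stands between two methylene groups, one carrying a methoxy group and the other the ester group, and it takes up H8 from B8.

The step drawn here, read from left to right, is a hydride shift from boron to carbon in the Lewis adduct of a borane and a carbonyl compound.

How high is the saddle point between these two ends, and which of its several numbers deserves the name of barrier? How does the answer move with the kind of energy, and with the place where the count starts?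

What follows is electronic energy at ωB97M-V/def2-TZVP on geometries from B3LYP-D3(BJ)/def2-SVP in the gas phase, with each barrier counted from the reactant at its lowest located minimum, wherever nothing else is named. On that footing the step has a 14.0 kcal/mol barrier at ωB97M-V/def2-TZVP//B3LYP-D3(BJ)/def2-SVP in the gas phase, in electronic energy, above the reactant at its lowest located minimum.

What happens when the vibrations enter? Next comes a 12.7 kcal/mol barrier at ωB97M-V/def2-TZVP//B3LYP-D3(BJ)/def2-SVP in the gas phase, in electronic energy with zero-point energy, above the reactant at its lowest located minimum. Seen as a shift, at B3LYP-D3(BJ)/def2-SVP in the gas phase, electronic energy with zero-point energy in place of electronic energy lowers the barrier, counted from the reactant at its lowest located minimum, by 1.3 kcal/mol. Enthalpy brings a 12.6 kcal/mol barrier at ωB97M-V/def2-TZVP//B3LYP-D3(BJ)/def2-SVP in the gas phase, in enthalpy, above the reactant at its lowest located minimum. Free energy brings a 12.8 kcal/mol barrier at ωB97M-V/def2-TZVP//B3LYP-D3(BJ)/def2-SVP in the gas phase, in free energy (harmonic, 1 atm), above the reactant at its lowest located minimum. Seen as a shift again, at B3LYP-D3(BJ)/def2-SVP in the gas phase, free energy (harmonic, 1 atm) in place of electronic energy lowers the barrier, counted from the reactant at its lowest located minimum, by 1.2 kcal/mol.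

What of the soft vibrations? The treatment of low modes after Grimme places the entropy of each vibration between that of a harmonic oscillator and that of a free rotor, nearer the rotor the softer the vibration, and keeps zero-point energy and enthalpy harmonic. With that treatment the step has a 12.7 kcal/mol barrier at ωB97M-V/def2-TZVP//B3LYP-D3(BJ)/def2-SVP in the gas phase, in free energy (low modes after Grimme, 1 atm), above the reactant at its lowest located minimum. The standard state comes as the final choice, with a 12.8 kcal/mol barrier at ωB97M-V/def2-TZVP//B3LYP-D3(BJ)/def2-SVP in the gas phase, in free energy (harmonic, 1 M), above the reactant at its lowest located minimum and a 12.7 kcal/mol barrier at ωB97M-V/def2-TZVP//B3LYP-D3(BJ)/def2-SVP in the gas phase, in free energy (low modes after Grimme, 1 M), above the reactant at its lowest located minimum.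

From where is the climb counted? Every barrier so far starts from the reactant at its lowest located minimum. The minimum at the reactant end of the path is a starting point of its own, and from there the step shows a 13.2 kcal/mol barrier at ωB97M-V/def2-TZVP//B3LYP-D3(BJ)/def2-SVP in the gas phase, in electronic energy, above the minimum at the reactant end of the path.

Where does the step lead? The path ends with a -36.0 kcal/mol reaction energy at ωB97M-V/def2-TZVP//B3LYP-D3(BJ)/def2-SVP in the gas phase, in electronic energy, between the minima at the two ends of the path. The calculation also holds a -35.6 kcal/mol reaction energy at B3LYP-D3(BJ)/def2-SVP in the gas phase, in electronic energy, between the minima at the two ends of the path.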